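The bonds to be made and broken are read off the atom labels of `C[O:3][CH:4](O)[CH:1](N)[C:9]#N>>N/[CH:1]=[CH:4]/O.C[O:3][C:9]#N`. The steps of one class all share one pattern of changing bonds between the same elements; in this step a carbon-oxygen bond forms, a carbon-carbon bond breaks, a carbon-oxygen bond breaks and a carbon-carbon single bond becomes a double bond; the members are steps that start from one molecule, taken from two public data sets and computed anew. The class takes in which changing bonds share an atom and leaves out all else in a structure; in size the members go up to 10 non-hydrogen atoms. O3-C9 forms, C1-C9 breaks and C4-O3 breaks, and C4-C1 rises to a double bond. The reactant is one open-chain molecule with a backbone of three carbons, C4, C1 and C9. C9 is the carbon of a cyano group, triply bonded to its nitrogen and singly bonded to C1. C1 bears an amino group and one hydrogen. C4 bears a hydroxyl group, one hydrogen and the oxygen O3. O3 carries a methyl group, giving a methoxy group on C4. The four reacting atoms are O3, C9, C1 and C4, and at the saddle point they form a ring of four atoms. Two molecules leave the step. One is methyl cyanate, in which the cyano carbon C9 now bears the methoxy oxygen O3. The other has a new double bond between C1 and C4, with C1 bearing the amino group and C4 the hydroxyl group. Barriers from the minimum at the reactant end of the path, in electronic energy, in the gas phase, on geometries optimised at B3LYP-D3(BJ)/def2-SVP. At B3LYP-D3(BJ)/def2-SVP this step's barrier is 68.6 kcal/mol, at ωB97M-V/def2-TZVP 73.5 kcal/mol: a move by +4.9 kcal/mol. For that change the class's median is +3.6 kcal/mol over 343 steps computed alike; eight of ten lie between +0.9 kcal/mol and +6.6 kcal/mol; this step lies inside that span. An estimate for a next step of the class computed alike: its barrier at B3LYP-D3(BJ)/def2-SVP and the class's median on top, 3.0 kcal/mol either way, for the barrier at ωB97M-V/def2-TZVP; eight of ten or more of the counted steps bear that out. With nothing added this step's barrier at B3LYP-D3(BJ)/def2-SVP lies 4.9 kcal/mol from the one at ωB97M-V/def2-TZVP; the class's median brings it to 72.2 kcal/mol, which is 1.3 kcal/mol off: within the allowance. The 343 steps counted include this step.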